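I start with the groups as drawn: `Cc1cccc(C)c1N([C:1](c1cc([N+](=O)[O-])ccc1)=[CH2:9])C(CCl)=O.C1CCCC[CH:3]1>>[CH:3]1([CH2:9][C:1](N(C(CCl)=O)c2c(C)cccc2C)c2cccc(c2)[N+](=O)[O-])CCCCC1`

C1 carries a nitrophenyl ring and a nitrogen. That nitrogen bears a chloroacetyl group and a dimethylphenyl ring. C9 is a bare methylene, double-bonded to C1. C3 is the radical carbon of the cyclohexyl radical.

In kind, the step is an addition of a carbon radical at the unsubstituted end of a vinyl arene.

What has to change? One new bond forms, C9-C3. C9-C1 turns into a single bond. The product as drawn has its radical carbon at C1. I commit to that picture and move on.

The forecaster pictured C9 as open to attack. The forecaster reasoned that the nitrophenyl ring would make the alkene a fairly good acceptor for the cyclohexyl radical. It argued that the acyl group would limit donation from the nitrogen. The forecaster expected an early transition state. The forecaster inferred the length of the forming bond from that early position. The forecaster reasoned that the attraction holding the two partners would add to the electronic barrier. It reasoned that soft modes stiffening at the saddle point would add a further increment in free energy.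

Now the geometry. I begin with the double bond in the reactant, showing C9-C1 measuring 1.33 Å at the path's start. The transition state has C9-C3 at 2.35 Å in the transition state, beside C9-C1 at 1.36 Å in the transition state. The forecast of 2.32 Å for C9-C3 proved 0.03 Å too short. The product has C9-C3 measuring 1.54 Å at the product end, beside a C9-C1 length of 1.49 Å at the path's end.

Next, the height of the step. Barriers count from the complex of the two partners, in gas-phase free energy (298 K, 1 atm, Grimme's treatment of low modes). The source of coordinates and energies is a neural network potential, OrbMol v2. For the climb, the calculation shows a barrier of 7.2 kcal/mol. The blind guess of 8.0 kcal/mol for the barrier lay 0.8 kcal/mol too high. Last comes a -25.5 kcal/mol reaction energy between the minima at either end. Just one starting arrangement and conformer of the partners was followed. The potential mimics ωB97M-V/def2-TZVPD.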